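`C/[N:8]=[C:3](\O)C[CH2:1][C:9]#N`

Four atoms make up the ring in which the bonds change at the transition state: C1, C3, N8 and C9. The reaction as drawn is `C/[N:8]=[C:3](\O)C[CH2:1][C:9]#N>>C[N:8]([C:9]#N)[C:3]1(O)C[CH2:1]1`.

On the left, C1 is a methylene carbon joined to the cyano carbon C9 and, through a second methylene group, to C3. C3 carries a hydroxyl group and a double bond to N8, and N8 carries a methyl group. On the right, C9 stands on N8, which now holds the methyl group, the cyano group and C3. C1 and C3 are joined directly, so a three-membered carbon ring has closed, and the second methylene group is its third member. The hydroxyl group stays on C3 in both drawings, and the methyl group stays on N8.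

Two bonds form, C1-C3 and N8-C9. One breaks, C1-C9. C3-N8 drops to a single bond. The cyano group thus passes from a carbon atom to a nitrogen atom, and a new ring appears in the same step.

Energies and bond orders come next, and they need their terms. What follows is electronic energy at B3LYP-D3(BJ)/def2-SVP in the gas phase wherever nothing else is named, with each barrier counted from the minimum at the reactant end of the path. Charges are IAO charges and bond orders are Wiberg bond orders in the IAO basis.

Take the three bonds on C1 and C9 at a point on the path: C1-C3, N8-C9 and C1-C9. 1% into the stretch of the path in which the bonds change, the electronic energy at B3LYP-D3(BJ)/def2-SVP in the gas phase stands at 19.9 kcal/mol above the minimum at the reactant end of the path; C1-C3 is 2.42 Å long (bond order 0.01), N8-C9 is 2.10 Å long (0.15), C1-C9 is 1.49 Å long (1.03).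

Do C1-C9, N8-C9 and C1-C3 change together or one after the other? Along the path C1-C9 lags behind N8-C9, and along the path C1-C9 changes before C1-C3. On one common scale, N8-C9 reaches half of its change at 34% of the stretch of the path in which the bonds change, C1-C9 reaches half of its change at 56% of that stretch, and C1-C3 reaches half of its change at 74% of that stretch. The path runs in one stage.

Where, in this passage of C9 from C1 to N8, does the transition state lie? The transition state comes at 67% of the stretch of the path in which the bonds change. At the transition state, C1-C9 is less advanced than N8-C9, and at the transition state, C1-C3 is less advanced than C1-C9. The three forming and breaking bonds have made 66% of their change in bond order at the transition state, on average: by that measure (under 40% early, over 60% late) it is late; where it lies on the way, in per cent of the stretch, is another measure.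

How high is the climb that carries C9 across to N8 and brings C1 onto C3? The path has a barrier in electronic energy above the minimum at the reactant end of the path at B3LYP-D3(BJ)/def2-SVP in the gas phase that comes to 85.7 kcal/mol. Beside it stands a barrier in electronic energy above the minimum at the reactant end of the path at ωB97M-V/def2-TZVP//B3LYP-D3(BJ)/def2-SVP in the gas phase that comes to 93.4 kcal/mol.

Look once more at C1-C3, N8-C9 and C1-C9. 75% into the stretch of the path in which the bonds change, the electronic energy at B3LYP-D3(BJ)/def2-SVP in the gas phase stands at 83.2 kcal/mol above the minimum at the reactant end of the path; C1-C3 is 2.09 Å long (bond order 0.51), N8-C9 is 1.36 Å long (1.11), C1-C9 is 2.36 Å long (0.15). At 75% of that stretch the path is not yet at its end: the energy there lies 58.6 kcal/mol above the minimum at the product end of the path. The calculation finds a reaction energy of 24.6 kcal/mol in electronic energy between the minima at the two ends of the path at B3LYP-D3(BJ)/def2-SVP in the gas phase.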